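Notes to self, starting with what stands on the reacting atoms as drawn: `[BH3-:6][NH3+:8].C/[N:3]=[CH:9]/c1cccc(OC(F)(F)F)c1>>[BH2:6][NH2:8].C[NH:3][CH2:9]c1cccc(OC(F)(F)F)c1`.

As drawn, from left to right, this step is a transfer of two hydrogens from an amine borane to an imine.

The amine borane is a two-atom core, B6 joined to N8 by a single bond, and there is no carbon anywhere in this molecule. B6 bears three hydrogens, one of them named H6, and a formal minus charge. N8 bears three hydrogens, one of them named H8, and a formal plus charge. H6 and H8 therefore stand on neighbouring atoms.

The imine is uncharged, with its double bond between N3 and C9. N3 carries a methyl group and no hydrogen. C9 carries one hydrogen and a benzene ring. That benzene ring has six carbons. Its trifluoromethoxy group stands meta to the ring carbon that bears C9. No bond on the list of changes lies in the ring, in that group or in the methyl group.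

Now the changes. On the amine borane, B6-H6 breaks and H8-N8 breaks. On the imine, H6-C9 forms and H8-N3 forms. Two bonds break and two form, in the same step. Boron gives its named hydrogen to carbon, and N8 gives its named hydrogen to the other nitrogen. C9-N3 drops to a single bond. B6-N8 is drawn as a single bond on both sides of the arrow.

What is new in the products: N3 now bears a hydrogen, which makes the imine a secondary amine, and C9 is a methylene carbon between the ring and N3. B6 and N8 each bear two hydrogens, and their formal charges are gone.

B3LYP-D3(BJ)/def2-SVP for energies, geometries and harmonic frequencies alike, ideal gases at 298.15 K and 1 atm each; in this class two molecules meet at the saddle point, and barriers count from the separated molecules. Added here are the changes in zero-point energy and thermal enthalpy and the entropy term, which is minus the temperature times the change in entropy. This reaction's barrier: 5.9 kcal/mol in electronic energy, 15.9 kcal/mol in free energy; the correction is +10.0 kcal/mol. Two molecules become one unit at the saddle point, so free motion turns into vibration: the entropy term alone comes to +12.6 kcal/mol. 51 reactions counted for the class: a median correction of +10.0 kcal/mol, four in five between +9.1 kcal/mol and +11.7 kcal/mol; here it lies inside that range. What to try on a further reaction of the class: add 10.0 kcal/mol, allow a margin of 1.7 kcal/mol; at least four cases in five stayed inside that. 5.9 kcal/mol plus 10.0 kcal/mol makes 15.9 kcal/mol; computed: 15.9 kcal/mol; the gap, 0.0 kcal/mol, lies inside the margin.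

How often such an estimate holds was counted on some computed cases of the class; for further cases it may hold less often.

This step's electronic barrier is better taken from ωB97M-V/def2-TZVP, which on the same geometries gives 13.5 kcal/mol.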